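What does "the barrier" of this step mean, given that one saddle point can be quoted as several different numbers?

In `C[C:8]#[N+:1][C-:4](c1cccc([N+](=O)[O-])c1)[CH:6]=[CH2:2]>>C[C:8]1=[N:1][C:4](c2cccc([N+](=O)[O-])c2)=[CH:6][CH2:2]1`, the one bond drawn as new is C8-C2, and it joins the methylene end of the vinyl group to the carbon that carries the methyl group. No bond is drawn as breaking. C4-C6 rises to a double bond and C6-C2 drops to a single bond. C8-N1 is drawn triple on the left and double on the right. N1 carries a formal positive charge and C4 a formal negative charge in the reactant, and both charges are gone in the product. The nitrophenyl group stays on C4. The product contains a five-membered ring with one nitrogen and four carbons in it.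

The step drawn here, read from left to right, is a 1,5-electrocyclisation of a C-vinyl nitrile ylide.

How high above the reactant does the saddle point lie? How far does that height move from one kind of energy to the next? And how do the two ends of the path stand to each other?

Throughout, the level is ωB97M-V/def2-TZVP//B3LYP-D3(BJ)/def2-SVP in the gas phase and the energies are given in electronic energy, unless something else is named; a barrier is counted from the reactant at its lowest located minimum. The calculation arrives at a barrier of 8.9 kcal/mol in electronic energy above the reactant at its lowest located minimum at ωB97M-V/def2-TZVP//B3LYP-D3(BJ)/def2-SVP in the gas phase. That value is the bare one, the start of the ladder of kinds of energy.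

The first rung is a barrier of 8.4 kcal/mol in electronic energy with zero-point energy above the reactant at its lowest located minimum at ωB97M-V/def2-TZVP//B3LYP-D3(BJ)/def2-SVP in the gas phase. The second rung is a barrier of 7.7 kcal/mol in enthalpy above the reactant at its lowest located minimum at ωB97M-V/def2-TZVP//B3LYP-D3(BJ)/def2-SVP in the gas phase.

The third rung is the one most often meant when a barrier is tied to a rate. The free energy of activation is the difference in free energy between the transition state and the reactant, the quantity that enters transition-state theory for the rate constant. For this step the computed value is a barrier of 9.9 kcal/mol in free energy (harmonic, 1 atm) above the reactant at its lowest located minimum at ωB97M-V/def2-TZVP//B3LYP-D3(BJ)/def2-SVP in the gas phase. A change of standard state brings a barrier of 9.9 kcal/mol in free energy (harmonic, 1 M) above the reactant at its lowest located minimum at ωB97M-V/def2-TZVP//B3LYP-D3(BJ)/def2-SVP in the gas phase.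

The treatment of the low modes is the next choice, and it leads to a barrier of 9.4 kcal/mol in free energy (low modes after Grimme, 1 atm) above the reactant at its lowest located minimum at ωB97M-V/def2-TZVP//B3LYP-D3(BJ)/def2-SVP in the gas phase. With the standard state changed as well, the saddle point stands at a barrier of 9.4 kcal/mol in free energy (low modes after Grimme, 1 M) above the reactant at its lowest located minimum at ωB97M-V/def2-TZVP//B3LYP-D3(BJ)/def2-SVP in the gas phase.

That leaves the two ends of the path. The step has a -52.1 kcal/mol reaction energy in electronic energy between the minima at the two ends of the path at ωB97M-V/def2-TZVP//B3LYP-D3(BJ)/def2-SVP in the gas phase. The geometry level shows a -42.5 kcal/mol reaction energy in electronic energy between the minima at the two ends of the path at B3LYP-D3(BJ)/def2-SVP in the gas phase.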